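The bonds that have to change in `CCC(=O)[C:2]([CH-:3][N+:6](C)=[CH2:4])=[C:8](C)[CH3:7]>>CCC(=O)/[C:2](=[CH:3]/[N:6](C)[CH3:4])[C:8](C)=[CH2:7]` are H7-C4, which forms, and H7-C7, which breaks.

The step drawn here, read from left to right, is a [1,6] shift of hydrogen from a methyl group, cis to the dipole on the far carbon of the vinyl group, to the methylene end of a vinyl azomethine ylide, giving an N-methyl-1-aminodiene.

H7 starts on C7, a methyl carbon attached to C8. C8 also bears another methyl group and is double-bonded to C2. C2 carries a ketone carbonyl with an ethyl group and is joined to C3, the carbon with the formal negative charge. C3 is bonded to N6, which has the formal positive charge, a methyl group and a double bond to C4, the methylene end. H7 therefore has to pass from one end of the chain of C7, C8, C2, C3, N6 and C4 to the other. The drawn product shows what else has to change: C7-C8 rises to a double bond, C2-C3 rises to a double bond, C8-C2 drops to a single bond and N6-C4 drops to a single bond. C4 ends as a methyl group on a neutral nitrogen, and both formal charges are gone.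

What does the path between these structures look like? The path runs in one stage. Where does H7 stand between its two carbons at the saddle point? The optimised structure has H7-C4 at 1.56 Å and H7-C7 at 1.25 Å at the transition state. For comparison, the ends of the path have an H7-C7 distance of 1.11 Å at the reactant end of the path and an H7-C4 distance of 1.10 Å at the product end of the path.

How far have the bonds changed at this point? Charges are IAO charges and bond orders are Wiberg bond orders in the IAO basis, at B3LYP-D3(BJ)/def2-SVP. The two bonds to the moving hydrogen show an H7-C4 bond order of 0.31 at the transition state and an H7-C7 bond order of 0.61. On the scale of their whole change, H7-C4 stands at 31% of its change in bond order, and H7-C7 stands at 32% of its change in bond order. At the transition state, H7-C7 and H7-C4 are about equally far along, with a synchronicity of 0.97 at the transition state. Along the chain, the computed structure has a C7-C8 bond order of 1.26 at the transition state and a C2-C3 bond order of 1.30, next to a C8-C2 bond order of 1.38 and an N6-C4 bond order of 1.23. Where, then, does the saddle point lie between reactant and product? The two forming and breaking bonds have made 31% of their change in bond order on average, and the saddle point is early.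

What charge does H7 carry on its way across? The calculation places 0.14 e on H7 at the reactant end of the path and 0.14 e on H7 at the transition state. The carbon that gives it up has -0.39 e on C7 at the reactant end of the path and -0.38 e on C7 at the transition state, and the carbon that receives it has -0.37 e on C4 at the reactant end of the path and -0.32 e on C4 at the transition state.

How high is the climb to this structure? Here the level is ωB97X-D/def2-SVP//B3LYP-D3(BJ)/def2-SVP in the gas phase, energies are told in free energy (low modes after Grimme, 1 atm) and a barrier is measured from the minimum at the reactant end of the path, save where something else is named. The calculation gives a barrier of 3.5 kcal/mol at ωB97X-D/def2-SVP//B3LYP-D3(BJ)/def2-SVP in the gas phase, in free energy (low modes after Grimme, 1 atm), above the minimum at the reactant end of the path.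

Does a change of medium move that figure? At B3LYP-D3(BJ)/def2-SVP, in electronic energy, the SMD (solvation model based on density) continuum model of acetonitrile in place of the gas phase moves the barrier, counted from the reactant at its lowest located minimum, by 0.0 kcal/mol: the two values count as about the same.

Where does the step end? The two ends of the path are separated by a reaction energy of -28.5 kcal/mol at ωB97X-D/def2-SVP//B3LYP-D3(BJ)/def2-SVP in the gas phase, in free energy (low modes after Grimme, 1 atm), between the minima at the two ends of the path.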